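`C[C:7](C)=[N+:2]=[N-:6].COC(=O)C[C:9]#[C:8]C`

Which bonds have to be made and broken between C7, N2, N6, C8 and C9 in `C[C:7](C)=[N+:2]=[N-:6].COC(=O)C[C:9]#[C:8]C>>COC(=O)C[C:9]1=[C:8](C)[N:6]=[N:2][C:7]1(C)C`, and what sits at these atoms?

The step drawn here, read from left to right, is a 1,3-dipolar cycloaddition of a diazo compound to an alkyne.

Two bonds form, C7-C9 and N6-C8, and no atom leaves either molecule. C7-N2 drops to a single bond. C9-C8, a triple bond in the alkyne, is drawn as a double bond in the product. The left-hand molecule is a diazo compound: C7 carries two methyl groups and a double bond to N2, N2 bears the formal positive charge, and N6, at the end of the chain, bears the formal negative charge. The right-hand molecule is an internal alkyne and a methyl ester: C8 carries a methyl group, and C9 carries a methylene group that joins the triple bond to the carbonyl carbon of the ester group. The product carries no formal charges. It is a five-membered ring of C7, N2, N6, C8 and C9, in that order. Its ester side chain stands on C9, next to the dimethyl-substituted C7, and the methyl group on C8 stands next to N6.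

Every barrier is taken from the separated molecules; all barriers rest on electronic energies from B3LYP-D3(BJ)/def2-SVP; a solvent model enters by single points alone, on the geometries optimised in the gas phase. This step's barrier is 10.4 kcal/mol in the gas phase and 12.1 kcal/mol in a conductor-like polarizable continuum model of toluene, a shift of +1.7 kcal/mol with the change of medium. With 739 steps of this class counted, the median shift of the barrier is +1.0 kcal/mol; eight of ten lie between +0.1 kcal/mol and +1.7 kcal/mol; this step belongs to those counted and lies at the upper edge of that span. Where a further step of this class comes in, the barrier in the conductor-like model of toluene is estimated as the one in the gas phase plus 1.0 kcal/mol; that estimate has a margin of 0.9 kcal/mol (so far does the span reach from its median); the margin takes up the spread of the shift: how near a continuum model comes to a real solvent is another matter; with 0.9 kcal/mol of margin on 1.0 kcal/mol, eight cases of ten share the sign of the shift, while its size runs from +0.1 kcal/mol to +1.7 kcal/mol: which way is settled, how far is not. Taking this step as the case, 10.4 kcal/mol plus 1.0 kcal/mol is 11.4 kcal/mol, and the calculation in the conductor-like model of toluene has 12.1 kcal/mol, so that 0.7 kcal/mol lies between the two, inside the margin; without the 1.0 kcal/mol of the rule the gap is 1.7 kcal/mol.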